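Reading the drawing from the reacting atoms outward: `COC(OC)[C:7](=[O:6])/[CH:8]=[C:1](/C)[O:4][CH:3]=O>>COC(OC)/[C:7]([O:6][CH:3]=O)=[CH:8]/[C:1](C)=[O:4]`. The formyl carbon C3 carries one hydrogen and a carbonyl oxygen, and its link to the rest of the molecule is O4. O4 sits on C1, which also bears a methyl group. C1 is double-bonded to C8, a carbon with one hydrogen, and C8 is joined to the ketone carbon C7. O6 is the carbonyl oxygen of that ketone. C7 also bears a dimethoxymethyl group, a carbon with two methoxy groups and one hydrogen on it. The reactant is a formate ester on the enol oxygen O4, with a ketone at the far end of the carbon chain. In the reaction the formyl group moves from one oxygen to the other: O6-C3 forms and O4-C3 breaks. In the product, O6 is the ester oxygen on C7 and holds the formyl group. C7-C8 rises to a double bond and O6-C7 drops to a single bond. C8-C1 drops to a single bond and C1-O4 rises to a double bond, which leaves O4 as the carbonyl oxygen of a methyl ketone.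

The numbers of 34 reactions of our own computing, each, as drawn, a 1,5-shift of an acyl group between the two oxygens of an enol ester of a 1,3-dicarbonyl compound, stand together on a card (a summary in numbers, counted over reactions of one class) of this reaction's class; all of them start from an enol ester, carbonate, thiocarbonate or carbamate formed at the acetyl group of a 1,3-diketone or the formyl group of a 3-oxoaldehyde. Measured from the minimum at the reactant end of the path, every barrier here is an electronic energy at ωB97M-V/def2-TZVP//B3LYP-D3(BJ)/def2-SVP in the gas phase. With 14.8 kcal/mol as their median, eight of ten of the card's barriers fall between 13.8 kcal/mol and 17.5 kcal/mol. As an estimate for a member left out, the median of the others has a mean absolute error of 1.5 kcal/mol; for 71% of the members it lies within two kcal/mol. Estimated from the other members alone, this reaction's barrier is 14.8 kcal/mol. The calculation on this reaction itself puts the barrier at 11.6 kcal/mol. This barrier lies under the lower end of the span in which eight of ten of the card's barriers lie. The estimate came out 3.2 kcal/mol too high, a miss larger than the card's mean error of 1.5 kcal/mol. At the saddle point, the card has O6-C3 between 1.71 Å and 1.79 Å in eight of ten reactions and estimates 1.76 Å; calculated: 1.68 Å; the card has O4-C3 between 1.70 Å and 1.80 Å in eight of ten reactions and estimates 1.76 Å; calculated: 1.66 Å.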